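In `CC(C)C[SiH2:3][CH2:9]/[CH:8]=[CH:1]/C>>CC(C)C[SiH2:3][C@H:1](C)[CH:8]=[CH2:9]`, the bond to make is Si3-C1 and the bond to break is Si3-C9. The step drawn here, read from left to right, is a 1,3-silyl shift of an allylsilane. The reactant, `C/[CH:1]=[CH:8]/[CH2:9][SiH2:3]CC(C)C`, is a silane: Si3 carries two hydrogens, an isobutyl group and C9, a methylene carbon. C9 is joined to C8, and C8 is double-bonded to C1, which bears one hydrogen and a methyl group. Across that double bond, C9 and the methyl group are drawn trans. The product, `[CH2:9]=[CH:8][C@@H:1](C)[SiH2:3]CC(C)C`, has Si3 on C1. C9-C8 rises to a double bond, and C8-C1 drops to a single bond. C9 ends up as the terminal methylene carbon of a vinyl group. C1 carries four different groups in the product: Si3, C8, the methyl group and one hydrogen. It is a stereocentre, drawn as a single enantiomer. Only the level of the energy changes: the geometries are those of B3LYP-D3(BJ)/def2-SVP; reaction energies are differences between the reactant and the product, each at its lowest located minimum; the energies are electronic, in the gas phase. This step's reaction energy is 4.9 kcal/mol at B3LYP/def2-SVP and 3.7 kcal/mol at B3LYP-D3(BJ)/def2-SVP: a shift of -1.2 kcal/mol. Within the class, over 227 counted steps, the shift has its median at -2.0 kcal/mol; -2.8 kcal/mol to -0.7 kcal/mol holds eight of ten; this step, one of those counted, lies inside that span. For a further step in this class, take 2.0 kcal/mol off its reaction energy at B3LYP/def2-SVP to estimate the one at B3LYP-D3(BJ)/def2-SVP, with a margin of 1.3 kcal/mol (how far the span above reaches from its median); such a margin covers the move from one level to the other and says nothing of the error left at the second. For this step the rule yields 4.9 kcal/mol less 2.0 kcal/mol, that is 2.9 kcal/mol; at B3LYP-D3(BJ)/def2-SVP the calculation gives 3.7 kcal/mol, 0.8 kcal/mol away, inside the margin.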